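Which bonds have to be made and broken in `COC(=O)C[C:3](=[CH2:5])[N-:4][N+:1]#[C:6]C>>COC(=O)C[C:3]1=[N:4][N:1]=[C:6](C)[CH2:5]1`?

C6-C5 is the one bond that has to be made, and no pair of atoms bonded on the left stands unbonded on the right. The step drawn here, read from left to right, is a 1,5-electrocyclisation of an N-vinyl nitrile imine.

On the left stands an open chain, `[CH2:5]=[C:3](CC(=O)OC)[N-:4][N+:1]#[C:6]C`, with a negative formal charge on N4 and a positive formal charge on N1. C6 carries a triple bond to N1 and a methyl group. C3 carries a double bond to C5, a methylene end with two hydrogens, and it also bears a methylene arm that ends in a methyl ester.

On the right stands `COC(=O)C[C:3]1=[N:4][N:1]=[C:6](C)[CH2:5]1`, a neutral molecule with a five-membered ring of three carbons and two nitrogens. The new bond C6-C5 joins the methyl-bearing carbon to the methylene end, and that closes the ring. C3-C5 drops to a single bond, and N4-C3 rises to a double bond. C6-N1 is triple on the left and double on the right. N4 and N1 carry no formal charge on the right. C5 is the one ring atom without a double bond, and it holds two hydrogens.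

Geometries, harmonic frequencies and energies are all computed at B3LYP-D3(BJ)/def2-SVP in the gas phase; the class is one in which one molecule becomes another; for both reaction energies the reactant side's energy is taken off the product side's: a difference between the reactant and the product, each at its lowest located minimum; each species counts as an ideal gas at 1 atm, 298.15 K. For this step the calculation gives a reaction energy of -40.4 kcal/mol in electronic energy and of -38.5 kcal/mol in free energy: its correction is +1.9 kcal/mol. The number of molecules stays the same, so translation and nearly all rotation carry over: the entropy term alone comes to +1.4 kcal/mol; zero-point energy and thermal enthalpy make up the other +0.5 kcal/mol of the correction. Class aside, over 14,077 computed steps in which one molecule becomes another, none larger than 26 non-hydrogen atoms, around a median of 0.0 kcal/mol, four in five of the corrections lie from -1.7 kcal/mol to +2.8 kcal/mol; for a step whose class is not counted, that gives: the electronic reaction energy as it stands, margin 2.8 kcal/mol. For the 133 steps counted in this class alone the correction has a median of +3.5 kcal/mol and spans +2.4 kcal/mol to +4.0 kcal/mol in four cases of five; the step told here stands under that range. On a further step of the class the estimate of the reaction energy in free energy is its electronic reaction energy plus 3.5 kcal/mol, give or take 1.1 kcal/mol (how far that range reaches from its median); it is the correction's spread that the margin measures: how accurate the reaction energy is at this level is another matter. This step by the coarser rule: -40.4 kcal/mol unchanged, against -38.5 kcal/mol from the calculation, a gap of 1.9 kcal/mol, inside that rule's margin of 2.8 kcal/mol. The class's rule, worked likewise: -40.4 kcal/mol plus 3.5 kcal/mol gives -36.9 kcal/mol, 1.6 kcal/mol from the computed -38.5 kcal/mol, outside the class's margin of 1.1 kcal/mol; here the class's rule comes nearer. This step's electronic reaction energy is better taken from ωB97M-V/def2-TZVP, which on the same geometries gives -52.1 kcal/mol.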